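`CC(C)O[C@@H:9]([O:5][CH:8]=[CH2:2])[CH:1]=[CH2:3]`

Two bonds define this step: C2-C3 forms and O5-C9 breaks. In the reactant `CC(C)O[C@@H:9]([O:5][CH:8]=[CH2:2])[CH:1]=[CH2:3]`, the carbon C9 carries an isopropoxy group, the vinyl group made of C1 and C3, and the oxygen O5, which in turn bears the vinyl group made of C8 and C2. The two terminal methylene carbons, C2 and C3, are thus the ends of a chain of six atoms that runs through C8, O5, C9 and C1. The product `CC(C)O/[CH:9]=[CH:1]/[CH2:3][CH2:2][CH:8]=[O:5]` shows what becomes of the remaining four links. C8-O5 rises to a double bond and becomes the aldehyde carbonyl. C9-C1 rises to a double bond and becomes an enol ether that still carries the isopropoxy group. C2-C8 drops to a single bond, and C1-C3 drops to a single bond. At the saddle point the reacting atoms form a ring of six atoms, and its shape is a boat.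

The saddle point and the minima on both sides were optimised at B3LYP-D3(BJ)/def2-SVP in the gas phase. Every other level discussed below is a single point on those geometries. What this case can show is therefore limited and specific. How high is the barrier of this one rearrangement at each level? What does each level give for the reaction energy? By how much does each barrier differ from that of the geometry's own level? Which of the values is the right one is a question that these calculations leave open, and it is left open here too.

On convention, energies are given in electronic energy at B3LYP-D3(BJ)/def2-SVP in the gas phase, unless something else is named, and a barrier is counted from the reactant at its lowest located minimum. For the barrier, on the geometries optimised at B3LYP-D3(BJ)/def2-SVP, the saddle point's and those of the minima on both sides, the barrier in electronic energy above the reactant at its lowest located minimum in the gas phase comes to 23.5 kcal/mol at B3LYP-D3(BJ)/def2-SVP, 33.7 kcal/mol at M06-2X/6-31G(d), 32.5 kcal/mol at M06-2X/def2-TZVP, 27.1 kcal/mol at PBE0-D3(BJ)/def2-SVP, 26.0 kcal/mol at PBE0-D3(BJ)/def2-TZVP and 30.1 kcal/mol at ωB97X-D/def2-TZVP.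

The reaction energies are taken in the same order of levels. The geometry's own level yields a reaction energy of -17.2 kcal/mol in electronic energy between the separate, relaxed molecules of the two sides at B3LYP-D3(BJ)/def2-SVP in the gas phase. The next level gives a reaction energy of -16.3 kcal/mol in electronic energy between the separate, relaxed molecules of the two sides at M06-2X/6-31G(d)//B3LYP-D3(BJ)/def2-SVP in the gas phase. Then comes a reaction energy of -15.2 kcal/mol in electronic energy between the separate, relaxed molecules of the two sides at M06-2X/def2-TZVP//B3LYP-D3(BJ)/def2-SVP in the gas phase. The fourth entry is a reaction energy of -19.1 kcal/mol in electronic energy between the separate, relaxed molecules of the two sides at PBE0-D3(BJ)/def2-SVP//B3LYP-D3(BJ)/def2-SVP in the gas phase. It is succeeded by a reaction energy of -18.6 kcal/mol in electronic energy between the separate, relaxed molecules of the two sides at PBE0-D3(BJ)/def2-TZVP//B3LYP-D3(BJ)/def2-SVP in the gas phase. The series closes with a reaction energy of -18.5 kcal/mol in electronic energy between the separate, relaxed molecules of the two sides at ωB97X-D/def2-TZVP//B3LYP-D3(BJ)/def2-SVP in the gas phase.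

There remain the shifts of the barrier against the level of the geometry. In electronic energy in the gas phase, the change from B3LYP-D3(BJ)/def2-SVP to M06-2X/6-31G(d)//B3LYP-D3(BJ)/def2-SVP raises the barrier, counted from the reactant at its lowest located minimum, by 10.2 kcal/mol. In electronic energy in the gas phase, the change from B3LYP-D3(BJ)/def2-SVP to M06-2X/def2-TZVP//B3LYP-D3(BJ)/def2-SVP raises the barrier, counted from the reactant at its lowest located minimum, by 9.1 kcal/mol. In electronic energy in the gas phase, the change from B3LYP-D3(BJ)/def2-SVP to PBE0-D3(BJ)/def2-SVP//B3LYP-D3(BJ)/def2-SVP raises the barrier, counted from the reactant at its lowest located minimum, by 3.7 kcal/mol. In electronic energy in the gas phase, the change from B3LYP-D3(BJ)/def2-SVP to PBE0-D3(BJ)/def2-TZVP//B3LYP-D3(BJ)/def2-SVP raises the barrier, counted from the reactant at its lowest located minimum, by 2.5 kcal/mol. In electronic energy in the gas phase, the change from B3LYP-D3(BJ)/def2-SVP to ωB97X-D/def2-TZVP//B3LYP-D3(BJ)/def2-SVP raises the barrier, counted from the reactant at its lowest located minimum, by 6.6 kcal/mol.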